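Which bonds have to be made and which broken in `O=c1o[cH:7][cH:6][cH:9][cH:4]1.FC(F)(F)[CH:2]=[CH2:8]>>O=C1O[C@@H:7]2[CH:6]=[CH:9][C@H:4]1[C@@H:2](C(F)(F)F)[CH2:8]2`?

The step drawn here, read from left to right, is a Diels-Alder reaction of a 2-pyrone with an alkene.

Two bonds form, C4-C2 and C7-C8. No two atoms bonded on the left are parted on the right, and the change among the old bonds is one of order: C2-C8 drops to a single bond, C6-C7 drops to a single bond, C4-C9 drops to a single bond, and C9-C6 rises to a double bond.

The first molecule is the pyrone, a six-membered ring of five carbons and one oxygen, with a carbonyl group on a carbon next to that oxygen. The second is an alkene with a trifluoromethyl group on one carbon of its double bond and a methylene end on the other. In the pyrone, C7 carries one hydrogen and is bonded to the ring oxygen, while C4 carries one hydrogen and is bonded to the carbonyl carbon. In the alkene, C2 carries one hydrogen and the trifluoromethyl group, and C8 is the methylene end.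

The product is a bicyclic lactone. Its bridgeheads, C7 and C4, are linked by three bridges of two atoms each: the ring oxygen with the carbonyl carbon, C6 with C9, and C8 with C2. It is drawn with a defined configuration at C7, C4 and C2.

By reaction energy is meant the difference between the separate, relaxed molecules of the two sides; only the level of the energy changes: the geometries are those of B3LYP-D3(BJ)/def2-SVP; the comparison is of electronic energies in the gas phase. From B3LYP-D3(BJ)/def2-SVP to ωB97M-V/def2-TZVP this step's reaction energy goes from -29.2 kcal/mol to -32.7 kcal/mol: the reaction energy shifts by -3.5 kcal/mol. Among the 317 steps counted for this class, the median shift is -5.2 kcal/mol and eight of ten fall between -6.4 kcal/mol and -4.2 kcal/mol; this step, one of those counted, lies over that span. With a further step of this class in hand, the reaction energy at ωB97M-V/def2-TZVP is estimated as the one at B3LYP-D3(BJ)/def2-SVP less 5.2 kcal/mol, give or take 1.2 kcal/mol, that span's farthest reach from its median; such a margin covers the move from one level to the other and says nothing of the error left at the second. Applied to this step, the rule turns -29.2 kcal/mol into -34.4 kcal/mol (less 5.2 kcal/mol), where ωB97M-V/def2-TZVP gives -32.7 kcal/mol; 1.7 kcal/mol apart, outside the margin.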